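`[H]/N=[C:5](\C)[C:1](C)(C)[CH2:7][OH:4]`

Which atoms make up the ring in which the bonds change? They are the reacting atoms C1, C5, O4 and C7, and at the saddle point they form a ring of four atoms. The reaction as drawn is `[H]/N=[C:5](\C)[C:1](C)(C)[CH2:7][OH:4]>>C[C:1](C)=[CH2:7].[H]/N=[C:5](\C)[OH:4]`. A carbon-oxygen bond forms, a carbon-carbon bond breaks, a carbon-oxygen bond breaks and a carbon-carbon single bond becomes a double bond: this pattern the step shares with the other members of its class, steps that start from one molecule, all from two public data sets, all recomputed at one level. The sorting looks at the changing bonds and at which of them share an atom, at nothing beyond in the molecule; the members hold up to 10 non-hydrogen atoms.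

What is the starting molecule? It is one open-chain molecule with its carbon skeleton built round C1. C1 bears two methyl groups and is bonded to C5 and to C7. C5 is the carbon of an imine: it carries a methyl group and a double bond to a nitrogen that bears one hydrogen. C7 is a methylene group, and O4 is the oxygen of the hydroxyl group on it.

Which bonds change? C5-O4 forms. C1-C5 breaks, and C7-O4 breaks. C1-C7 rises to a double bond.

What is new on the product side? There are two molecules. One is isobutene, in which C1 bears its two methyl groups and C7 is a methylene end. In the other, C5 bears the hydroxyl oxygen O4 where C1 stood.

One level throughout, B3LYP-D3(BJ)/def2-SVP, gas phase, geometries and harmonic frequencies included; in this class one molecule passes through the saddle point; each barrier is taken from the minimum at the reactant end of the path. The energy that vibrations keep at absolute zero, the zero-point energy, differs between starting point and saddle point: that difference is added to the electronic barrier. With zero-point energy the barrier of this step reads 71.6 kcal/mol, in electronic energy 74.8 kcal/mol: they differ by the correction, -3.2 kcal/mol. The class is counted over 325 steps: their median correction is -3.1 kcal/mol, and four in five of them fall between -4.3 kcal/mol and -2.0 kcal/mol; the step told here lies inside that range. For a further step of the class: its electronic barrier less 3.1 kcal/mol, margin 1.2 kcal/mol: enough in at least four of five counted steps. On this step the rule predicts 71.7 kcal/mol, the calculation finds 71.6 kcal/mol, 0.1 kcal/mol away, inside the margin.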